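Problem as set: take `[O:8]1[CH2:6][CH:9]=[CH:5][CH2:4][CH2:1]1>>[CH2:1]=[CH2:4].[CH:9]#[CH:5].[O:8]=[CH2:6]`, where the six-membered ring `C1=CCOCC1` gives three products. How high is the barrier above the reactant, and what kind of transition state is this, by how far the changing bonds have come? The convention for the answer comes next. The data set of Grambow, Pattanaik and Green gives the saddle point and the energies at B97-D3/def2-mSVP: electronic energies in the gas phase, each side as the set optimised it, the molecules of a side together as one complex. Ours, at B3LYP-D3(BJ)/def2-SVP on the set's geometries, are the bond orders (Wiberg, IAO basis), the IAO charges and any energy named at that level. The set checked that the motion of the imaginary mode fits the bonds that change, and it reports no path followed down from the saddle point.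

Solution. Reading the drawn structures: three ring bonds break, namely C4-C5, C1-O8 and C9-C6. The ring bonds between them take up the bond order. C1-C4 rises to a double bond, and the same holds for C6-O8, while C5-C9 rises to a triple bond. The six reacting atoms form a six-membered ring at the saddle point.

Now what one would expect with no computer at hand. The forecaster reasoned that C4-C5 and C9-C6 are strong bonds to alkene carbons, and it reasoned that the existing pi bond would give them no help. It thought the products should sit high in energy, since three sigma bonds are traded for three pi bonds. The forecaster argued that the barrier should stand above that again, since the back reaction would have a barrier too. The breaking bonds were expected to be strongly stretched. The forecaster judged that C6 would be stabilised by the neighbouring oxygen, so it expected C9-C6 to be the longer of the two carbon-carbon gaps.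

How high, then? The calculation gives a 97.9 kcal/mol barrier above the reactant. On that height: the blind forecast of 115.0 kcal/mol for the barrier came out 17.1 kcal/mol too high. The products come with a 68.3 kcal/mol reaction energy. For the way back there is a reverse barrier above the products' complex that comes to 29.6 kcal/mol.

How stretched are the bonds? The reactant has a C4-C5 distance of 1.51 Å in the reactant and a C9-C6 distance of 1.51 Å. The optimised saddle point shows 2.27 Å for C4-C5 and 2.27 Å for C1-O8 and 2.06 Å for C9-C6 at the transition state. The forecast of 2.15 Å for C4-C5 came out 0.12 Å too short, which counts as a hit. For the other carbon-carbon bond, the forecast of 2.25 Å for C9-C6 came out 0.19 Å too long. The guess that C9-C6 would be the longer of the two carbon-carbon gaps did not hold.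

How far have the bonds come? In bond order, the three breaking bonds have made 73% of their change in bond order on average, and this is a late transition state. Between two of them, at the transition state, C9-C6 is less advanced than C1-O8.

Answer: a barrier of 97.9 kcal/mol above the reactant at B97-D3/def2-mSVP; a late transition state.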